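Which groups sit on the ring atoms? The reactant `CCO[C:1]1=[C:9](C)[O:3][C:4](=[O:10])[C:6]1=[O:7]` is a five-membered ring of four carbons and one oxygen. C1 carries an ethoxy group and C9 carries a methyl group, and these two carbons are joined by the ring double bond. O3 links C9 to C4. C4 bears the carbonyl oxygen O10, so O3, C4 and O10 make up a cyclic ester. C6 bears the carbonyl oxygen O7 and stands between C4 and C1, so the two carbonyl carbons are neighbours in the ring.

What leaves the ring? As drawn, the reaction is `CCO[C:1]1=[C:9](C)[O:3][C:4](=[O:10])[C:6]1=[O:7]>>CCO[C:1]([C:9](C)=[O:3])=[C:6]=[O:7].[C-:4]#[O+:10]`. C4 departs with O10 as carbon monoxide, `[C-:4]#[O+:10]`. C4 has two ring bonds, so two bonds break: O3-C4 and C4-C6. The ring is gone, and no new pair of atoms is joined anywhere in the step. Every bond of the products already stands in the reactant.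

What becomes of the atoms that stay? O3 has lost its link to C4 and remains on C9 alone, where O3-C9 rises to a double bond. That turns C9 into a ketone carbon, and C1-C9 drops to a single bond. C6 has lost its link to C4 and remains on C1, where C6-C1 rises to a double bond. The organic product is `CCO[C:1](=[C:6]=[O:7])[C:9](C)=[O:3]`. Its C1 carries the ethoxy group from the reactant and an acetyl group built from C9, its methyl group and O3. C1, C6 and O7 form the ketene unit.

What does this step cost?

Energies are electronic, at B3LYP-D3(BJ)/def2-SVP; the barrier is counted from the minimum at the reactant end of the path; each number in a solvent rests on single points at the gas-phase geometries and is set against the gas phase; 0.5 kcal/mol or less counts as about the same. The step from the ring to the two products has, in the calculation, a barrier of 33.8 kcal/mol in the gas phase. Acetonitrile raises the barrier by 2.5 kcal/mol in the conductor-like model and raises it by 4.0 kcal/mol in SMD. Toluene raises the barrier by 1.4 kcal/mol in the conductor-like model and raises it by 2.6 kcal/mol in SMD. Acetonitrile leaves the barrier 1.1 kcal/mol above where toluene leaves it, both in the conductor-like model.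

By charge is meant the IAO charge. The labelled atoms are the ring atoms C1, C9, O3, C4 and C6 and the carbonyl oxygens O10 and O7; at them O3-C4 and C4-C6 break, O3-C9 and C6-C1 rise to double bonds, C1-C9 drops to a single bond, and C4-O10 ends as the triple bond of carbon monoxide. At the transition state the labelled atoms bear 0.17 e less charge, signs aside, than at the reactant end of the path. Take 100 steps computed alike whose labelled atoms bear over 0.10 e less charge, signs aside, at the transition state: acetonitrile in the conductor-like model lowers the barrier in 31 of them, leaves it about the same in 35 and raises it in 34; this step is among the 34 with the higher barrier; in SMD acetonitrile raises this step's barrier.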